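`CC(=O)[N-:3]/[N+:1](C)=[N:9]/C.C[CH:5]=[CH2:7]`

Bonds to make: N9-C5 and N3-C7, read off `CC(=O)[N-:3]/[N+:1](C)=[N:9]/C.C[CH:5]=[CH2:7]>>CC(=O)[N:3]1[N:1](C)[N:9](C)[C@H:5](C)[CH2:7]1`.

The step drawn here, read from left to right, is a 1,3-dipolar cycloaddition of an azimine to an alkene.

Left side, one molecule at a time. The azimine is an open chain of three nitrogens, N3, N1 and N9. N3 is a terminal nitrogen with the formal minus charge, and it carries an acetyl group. N1, the middle nitrogen, holds the formal plus charge and a methyl group. N9, the other terminal nitrogen, carries a methyl group of its own and is joined to N1 by a double bond. The two formal charges cancel, leaving the azimine neutral overall. The alkene is propene: C5 carries the methyl group and one hydrogen, and C7 is the methylene end with two hydrogens.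

The right side is a single molecule. Its ring is saturated and five-membered, with three nitrogens and two carbons. N9-N1 drops to a single bond. C5-C7 drops to a single bond as well. N3 and N1 have lost their formal charges. C5 is a stereocentre in the product, with its configuration drawn.

Reaction energies are differences between the separate, relaxed molecules of the two sides; all energies are electronic energies in the gas phase; one set of geometries, optimised at B3LYP-D3(BJ)/def2-SVP, serves both levels.

The reaction energy of this step is -45.5 kcal/mol at M06-2X/def2-TZVP, -47.0 kcal/mol at ωB97M-V/def2-TZVP; that is a shift of -1.5 kcal/mol.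

Over 232 counted steps of this class, the median shift is -2.1 kcal/mol and eight of ten fall between -2.6 kcal/mol and -1.2 kcal/mol; this step is among those counted and lies inside that span.

On a further step of the class, take 2.1 kcal/mol off its reaction energy at M06-2X/def2-TZVP to estimate the one at ωB97M-V/def2-TZVP, allowing 0.9 kcal/mol, that span's farthest reach from its median; that margin is on the change of level alone.

Worked on this step, -45.5 kcal/mol less 2.1 kcal/mol makes -47.6 kcal/mol, where ωB97M-V/def2-TZVP gives -47.0 kcal/mol; the difference, 0.6 kcal/mol, is inside the margin.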